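`c1coc([C:4]#[CH:8])c1.C1CO[BH:5]O1`

On the alkyne side, C4 carries a furan ring, joined through the ring carbon next to the ring oxygen, and C8 is the terminal carbon with its one hydrogen. On the borane side, B5 bears H5 and two oxygens, and these three atoms' neighbours close a five-membered ring through a two-carbon bridge. The reaction as drawn is `c1coc([C:4]#[CH:8])c1.C1CO[BH:5]O1>>c1coc([C:4](=[CH2:8])[B:5]2OCCO2)c1`. As drawn, from left to right, this step is a hydroboration of an alkyne by a free monomeric borane, boron and hydrogen adding to one side over four centres. Two bonds form, C4-B5 and C8-H5, and B5-H5 breaks. C4-C8, drawn triple on the left, is drawn double on the right. Boron ends on the carbon that bears the furan ring, and H5 ends on the terminal carbon, which now carries two hydrogens.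

The saddle point and the minima on both sides were optimised at B3LYP-D3(BJ)/def2-SVP; each of the four other levels discussed here is a single point on those geometries. How high does the saddle point lie, and how far does that number differ from one level to another? Here the level is B3LYP-D3(BJ)/def2-SVP in the gas phase, energies are told in electronic energy and a barrier is measured from the separated molecules, save where something else is named. Consider the shifts, one single point at a time. For the first, from B3LYP-D3(BJ)/def2-SVP to M06-2X/6-311+G(d,p)//B3LYP-D3(BJ)/def2-SVP the barrier, counted from the separated molecules, rises by 3.5 kcal/mol; both barriers are in electronic energy in the gas phase. For the second, from B3LYP-D3(BJ)/def2-SVP to M06-2X/6-31G(d)//B3LYP-D3(BJ)/def2-SVP the barrier, counted from the separated molecules, rises by 1.4 kcal/mol; both barriers are in electronic energy in the gas phase. With the third, from B3LYP-D3(BJ)/def2-SVP to PBE0-D3(BJ)/def2-TZVP//B3LYP-D3(BJ)/def2-SVP the barrier, counted from the separated molecules, falls by 1.1 kcal/mol; both barriers are in electronic energy in the gas phase. With the fourth, from B3LYP-D3(BJ)/def2-SVP to ωB97X-D/def2-TZVP//B3LYP-D3(BJ)/def2-SVP the barrier, counted from the separated molecules, rises by 4.2 kcal/mol; both barriers are in electronic energy in the gas phase. Now the barriers themselves, in the same order of levels. With the saddle point and the minima on both sides kept as optimised at B3LYP-D3(BJ)/def2-SVP, the barrier in electronic energy above the separated molecules in the gas phase comes to 30.5 kcal/mol at B3LYP-D3(BJ)/def2-SVP, 34.0 kcal/mol at M06-2X/6-311+G(d,p), 31.9 kcal/mol at M06-2X/6-31G(d), 29.4 kcal/mol at PBE0-D3(BJ)/def2-TZVP and 34.7 kcal/mol at ωB97X-D/def2-TZVP.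

What of the two ends of the step, taken as separate molecules? Now the reaction energies, in the same order. The calculation places the two sides at a reaction energy of -55.8 kcal/mol between the separate, relaxed molecules of the two sides, in electronic energy at B3LYP-D3(BJ)/def2-SVP in the gas phase. Next comes a reaction energy of -52.2 kcal/mol between the separate, relaxed molecules of the two sides, in electronic energy at M06-2X/6-311+G(d,p)//B3LYP-D3(BJ)/def2-SVP in the gas phase. The following single point yields a reaction energy of -54.7 kcal/mol between the separate, relaxed molecules of the two sides, in electronic energy at M06-2X/6-31G(d)//B3LYP-D3(BJ)/def2-SVP in the gas phase. Then stands a reaction energy of -55.7 kcal/mol between the separate, relaxed molecules of the two sides, in electronic energy at PBE0-D3(BJ)/def2-TZVP//B3LYP-D3(BJ)/def2-SVP in the gas phase. The account closes with a reaction energy of -52.5 kcal/mol between the separate, relaxed molecules of the two sides, in electronic energy at ωB97X-D/def2-TZVP//B3LYP-D3(BJ)/def2-SVP in the gas phase.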